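Study notes on one cycloaddition, written for later. The forecaster could see the structures, the bonds that change, the level and the medium; it could see no number of the calculation. Partner A is `C[CH:1]=[C:4]=O`, which bears C1 and C4, and partner B is `C[Si](C)(C)OC[CH:5]=[O:3]`, which bears O3 and C5.

Reading the drawing: C1 carries the methyl group and is double-bonded to C4, and C4 also carries a double-bonded oxygen. C5 is the aldehyde carbon, double-bonded to O3, and it carries the trimethylsilyloxymethyl group. Two new bonds form, C1-C5 and C4-O3. C1-C4 drops to a single bond, and C5-O3 drops to a single bond. The product as drawn holds a four-membered ring, a lactone.

Now the forecaster's line of thought. The forecaster reasoned that C4 would be the electrophilic site and that O3 would be the nucleophile. It reasoned that C1-C5 would be the harder bond to start, because C1 would be nucleophilic in character and C5 would be an electrophilic carbonyl carbon, but it was mistaken to count that as a hindrance, since such a pairing favours bond formation. The forecaster pictured C4-O3 as well formed at the saddle point, and it pictured C1-C5 as still long. It guessed a length for each of the two. The forecaster concluded that the transition state would be central because one bond would be well formed and the other hardly begun. The forecaster reasoned that closing a four-membered ring with no catalyst present would demand a real climb, and it guessed a figure for that climb above the complex of the two partners.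

Now the calculation, geometry to begin with. The path runs in one stage. For the carbon-carbon contact, the optimised structure has C1-C5 measuring 2.39 Å at the transition state, next to C1-C5 measuring 1.55 Å at the product end of the path. The blind forecast of 2.25 Å for C1-C5 at the transition state was 0.14 Å too short, which counts as a hit. The carbon-oxygen contact comes with C4-O3 measuring 1.71 Å, next to C4-O3 measuring 1.37 Å at the product end of the path. The blind forecast of 1.75 Å for C4-O3 at the transition state was 0.04 Å too long, which counts as a hit.

Next, bond character. Bond orders are Wiberg bond orders in the IAO basis and charges are IAO charges, at B3LYP-D3(BJ)/def2-SVP. The saddle point carries a C1-C5 bond order of 0.30 at the transition state and a C4-O3 bond order of 0.50. The two bonds drawn double in the partners stand at a C1-C4 bond order of 1.37 and a C5-O3 bond order of 1.36. C1-C5 has covered 31% of the way to its product bond order, and C4-O3 has covered 47% of the way to its product bond order. The two forming bonds have made 39% of their change in bond order on average, with a synchronicity of 0.79 at the transition state. On the position of the saddle point: the blind forecast that the transition state would be central does not hold: the saddle point is early.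

Energies come last. What follows is electronic energy at ωB97M-V/def2-TZVP on geometries from B3LYP-D3(BJ)/def2-SVP in the gas phase wherever nothing else is named, with each barrier counted from the complex of the two partners. Between the two ends of the path lies a reaction energy in electronic energy between the minima at the two ends of the path at ωB97M-V/def2-TZVP//B3LYP-D3(BJ)/def2-SVP in the gas phase that comes to -31.1 kcal/mol. As for the cost of reshaping the partners, the electronic distortion energy of partner B at B3LYP-D3(BJ)/def2-SVP in the gas phase, 7.9 kcal/mol, is smaller than that of partner A, 22.8 kcal/mol. Against that cost stands an electronic interaction energy of -13.3 kcal/mol between the two distorted partners at the transition state at B3LYP-D3(BJ)/def2-SVP in the gas phase. What remains is the height of the saddle point itself. Keeping the structures of the saddle point and of the minima on both sides as B3LYP-D3(BJ)/def2-SVP gave them, the barrier in electronic energy above the complex of the two partners in the gas phase is 25.2 kcal/mol at B3LYP-D3(BJ)/def2-SVP, 24.3 kcal/mol at B3LYP-D3(BJ)/6-31G(d), 27.9 kcal/mol at M06-2X/6-311+G(d,p), 27.2 kcal/mol at M06-2X/def2-TZVP and 27.3 kcal/mol at ωB97M-V/def2-TZVP. The blind forecast of 33.0 kcal/mol for the barrier in electronic energy above the complex of the two partners at ωB97M-V/def2-TZVP//B3LYP-D3(BJ)/def2-SVP in the gas phase was 5.7 kcal/mol too high.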